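Question: in the reaction `CN1[CH2:4][CH:8]=[C:6](c2ccc([N+](=O)[O-])cc2)[CH2:3]1>>Cn1[cH:4][cH:8][c:6](-c2ccc([N+](=O)[O-])cc2)[cH:3]1.[H][H]`, which bonds change, and between which atoms?

In the reactant, `CN1[CH2:4][CH:8]=[C:6](c2ccc([N+](=O)[O-])cc2)[CH2:3]1`, a methyl group sits on the ring nitrogen, and a para-nitrophenyl group sits on C6, one of the two carbons of the ring's double bond. As drawn, from left to right, this step is a loss of dihydrogen from a five-membered ring (a 1,4-elimination across the ring).

Around the ring run the nitrogen, C3, C6, C8 and C4. C3 and C4 are the two methylene carbons, and each is bonded to the nitrogen. C3 stands next to C6, which carries the aryl group and bears no hydrogen. C4 stands next to C8, which bears one hydrogen. C3 carries H3 and a further hydrogen, and C4 carries H4 and a further hydrogen. The nitrogen therefore lies between the two carbons that lose hydrogen on one side of the ring, and the double bond between C8 and C6 lies between them on the other.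

Two carbon-hydrogen bonds break: H4-C4 and C3-H3. One bond forms: H4-H3, the bond of the dihydrogen molecule. The further hydrogens on C3 and C4 stay in place, as do the hydrogen on C8, the methyl group and the aryl group. Within the ring, C4-C8 rises to a double bond, C6-C3 rises to a double bond, and C8-C6 drops to a single bond. What is new in the product, `Cn1[cH:4][cH:8][c:6](-c2ccc([N+](=O)[O-])cc2)[cH:3]1`, is a pyrrole ring, with one hydrogen each on C3 and C4.

B3LYP-D3(BJ)/def2-SVP, gas phase, for energies, geometries and harmonic frequencies alike; in this class one molecule passes through the saddle point, and both barriers count from the reactant at its lowest located minimum. Vibrations keep half a quantum each even at absolute zero: the zero-point energy; its change on the way to the saddle point goes into the barrier. 45.4 kcal/mol in electronic energy, 40.8 kcal/mol with zero-point energy: a correction of -4.6 kcal/mol. Over 159 counted reactions of the class: a median of -4.6 kcal/mol, -5.1 kcal/mol to -4.5 kcal/mol for four in five. For a further reaction of the class: its electronic barrier less 4.6 kcal/mol, margin 0.5 kcal/mol: enough in at least four of five counted reactions. For this reaction the median correction gives 40.8 kcal/mol, the computed barrier 40.8 kcal/mol: a gap of 0.0 kcal/mol, inside the margin.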